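How far along its path does the saddle point of this step lie, and where does that place the step among the others of its class?

At the reactant end of the path no bond has started to change, and the two molecules are those on the left of `FC(F)(F)[C:7]#[N+:9][S-:5].C[C:4](c1cccnc1)=[CH2:3]>>C[C@:4]1(c2cccnc2)[C:7](C(F)(F)F)=[N:9][S:5][CH2:3]1`. As drawn, from left to right, this step is a 1,3-dipolar cycloaddition of a nitrile sulfide to an alkene.

The nitrile sulfide is a chain of three reacting atoms: C7, N9 and S5. C7 is triply bonded to N9, N9 carries the formal positive charge, and S5, at the end of the chain, carries the formal negative charge. The one substituent on this chain is a trifluoromethyl group on C7; N9 and S5 bear no further group.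

The alkene is `[CH2:3]=[C:4](C)c1cccnc1`. Its double bond joins C4 and C3. C3 is a methylene end with two hydrogens. C4 bears two groups, a methyl group and a pyridine ring. The pyridine ring has six members, one of them a nitrogen. It is attached to C4 through a ring carbon that stands one atom away from that ring nitrogen, and this ring takes no part in the bond changes as drawn.

Two bonds form in this step: C7-C4 and S5-C3. The first ties the carbon bearing the trifluoromethyl group to the alkene carbon bearing the methyl group and the pyridine ring. The second ties the sulfur to the methylene end. C4-C3 drops to a single bond. C7-N9, triple as drawn on the left, drops to a double bond. No bond breaks as drawn.

The product is `C[C@@:4]1(c2cccnc2)[CH2:3][S:5][N:9]=[C:7]1C(F)(F)F`. It holds a five-membered ring of one sulfur, one nitrogen and three carbons. Read round the ring, the atoms run C4, C7, N9, S5, C3 and back to C4. S5 now has single bonds to N9 and C3, and the formal charges of the nitrile sulfide are gone. C7 keeps its trifluoromethyl group and C4 keeps its methyl group and pyridine ring, which makes C4 a ring carbon with four carbon neighbours, drawn with one configuration.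

How far a bond has come means the share that it has made of its change in Wiberg bond order between the path's two ends; energies are electronic, at B3LYP-D3(BJ)/def2-SVP, in the gas phase, counted from the complex of the two partners. The barrier comes to 10.0 kcal/mol, the reaction energy to -40.4 kcal/mol. At the saddle point C7-C4 measures 2.32 Å (bond order 0.25) and S5-C3 measures 2.68 Å (bond order 0.28). At the saddle point the two forming bonds have come 27% of their way on the mean; its class, 410 steps computed alike, has a median of 27%, with eight of ten from 22% to 32%: this step lies inside that span. Halved at the median of their reaction energies, -33.6 kcal/mol, these steps show a median of 26% at the saddle points of the more downhill half and of 29% in the other half: in this class the bonds have come less far at the saddle points of the more downhill steps; this step is of the more downhill half. From class to class: of the 87 classes computed alike, the third whose median reaction energies are the most downhill (-107.9 kcal/mol to -31.5 kcal/mol) has its classes' saddle points at a median of 27%, the middle third 39%, the third at the uphill end (-9.5 kcal/mol to +39.7 kcal/mol) 51%; this step's class, at -33.6 kcal/mol, is of the first third; for related steps textbooks know this direction, the more downhill the earlier the saddle point, as the Hammond postulate. A next step of this step's class has 5 points to allow for around the class's median: eight of ten or more of its steps keep within that; less far the more downhill that next step is. For steps of this kind the more reliable ωB97M-V/def2-TZVP puts the reaction energy about 10 kcal/mol lower than B3LYP-D3(BJ)/def2-SVP does, which would make it about -50 kcal/mol for this step. At ωB97M-V/def2-TZVP the median reaction energy for this step's class would be about -44 kcal/mol in place of -33.6 kcal/mol.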